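Question: for the step `O=[c:3]1[o:2][c:7](-c2cccc(C3CCCC3)c2)[n:4][s:8]1>>O=[C:3]=[O:2].c1cc(C2CCCC2)cc([C:7]#[N+:4][S-:8])c1`, how high is the barrier, how long are the two breaking bonds at the transition state, and how far along the path does that transition state stand?

The forecaster could see the structures, the bonds that change, the level, the medium and what was asked, and it could see no number of the calculation. The reactant `O=[c:3]1[o:2][c:7](-c2cccc(C3CCCC3)c2)[n:4][s:8]1` is a five-membered ring with a carbonyl group and an aryl substituent, and that aryl ring bears a cyclopentyl group. C3 carries the exocyclic oxygen and lies between O2 and S8. C7 lies between O2 and N4 and carries the aryl ring. The bonds C7-O2 and S8-C3 break. C3 and O2 leave with the exocyclic oxygen as `O=C=O`, and C7, N4 and S8 stay on the aryl ring as `[S-][N+]#Cc1cccc(C2CCCC2)c1`. As drawn, from left to right, this step is a loss of carbon dioxide from a 1,3,4-oxathiazol-2-one to a nitrile sulfide.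

The forecaster reasoned that the release of a very stable small molecule and the gain of translational entropy would drive the step. It reasoned that the free-energy barrier should stay under the raw enthalpic cost of breaking two ring bonds. The forecaster argued that the aryl ring on C7 would stabilise the nitrile sulfide through conjugation with the forming carbon-nitrogen triple bond, which would ease the loosening of C7-O2. It thought that the carbonyl group on C3 already looked like part of carbon dioxide, so S8-C3 would only have to lengthen while the two oxygen atoms swung toward a line. The forecaster assumed that sulfur-carbon bonds were long and soft, and it expected S8-C3 to stretch by a similar share but to a larger absolute distance. The forecaster reasoned that the products would become stable only once both bonds were largely gone, and it expected a central transition state.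

The energies of the step come next. What follows is free energy (low modes after Grimme, 1 atm) at B3LYP-D3(BJ)/def2-SVP in the gas phase wherever nothing else is named, with each barrier counted from the minimum at the reactant end of the path. The two ends of the path are linked by a reaction energy in free energy (low modes after Grimme, 1 atm) between the minima at the two ends of the path at B3LYP-D3(BJ)/def2-SVP in the gas phase that comes to 3.9 kcal/mol. The climb to the transition state comes out as a barrier of 30.6 kcal/mol in free energy (low modes after Grimme, 1 atm) above the minimum at the reactant end of the path at B3LYP-D3(BJ)/def2-SVP in the gas phase. The blind forecast of 32.0 kcal/mol for the barrier in free energy (low modes after Grimme, 1 atm) above the minimum at the reactant end of the path at B3LYP-D3(BJ)/def2-SVP in the gas phase was 1.4 kcal/mol too high, which counts as a hit.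

The geometry comes next. The ring begins with C7-O2 at 1.37 Å at the reactant end of the path and S8-C3 at 1.79 Å. The saddle point on this path has a single imaginary frequency of 404i cm-1. The optimised structure there has C7-O2 at 2.05 Å at the transition state. The forecast of 2.05 Å for C7-O2 was exactly right, which counts as a hit. The sulfur-carbon bond comes out with S8-C3 at 2.19 Å. The forecast of 2.35 Å for S8-C3 was 0.16 Å too long. S8-C3 has stretched by a smaller share of its starting length than C7-O2 has, whereas the forecaster expected a similar share. Of the stretching of the two breaking bonds in the imaginary mode, C7-O2 makes up 60%.

How far along the path does the transition state stand? The bond orders are of Wiberg's kind, in the IAO basis and the charges are IAO charges. Its two breaking bonds show C7-O2 with a bond order of 0.27 at the transition state and S8-C3 with a bond order of 0.53. Beside these stand C7-N4 with a bond order of 2.22 and C3-O2 with a bond order of 1.54. The atoms of the departing carbon dioxide start with C3 with a charge of 0.37 e at the reactant end of the path and O2 with a charge of -0.30 e. At the transition state those atoms carry C3 with a charge of 0.51 e at the transition state and O2 with a charge of -0.44 e. The sulfur atom has S8 with a charge of 0.35 e at the reactant end of the path and then S8 with a charge of 0.11 e at the transition state. The carbon that holds the aryl ring has C7 with a charge of 0.32 e at the reactant end of the path and then C7 with a charge of 0.30 e at the transition state. C7-O2 stands at 74% of its change in bond order. S8-C3 stands at 49% of its change in bond order. The two breaking bonds have made 62% of their change in bond order on average. The blind forecast that the transition state would be central does not hold: the transition state is late. On the same geometries the more reliable ωB97M-V/def2-TZVP puts this step's barrier 7.5 kcal/mol higher than B3LYP-D3(BJ)/def2-SVP does. ωB97M-V/def2-TZVP also gives this step a reaction energy of +12.6 kcal/mol in free energy, though it may overshoot there.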